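Start with the drawing, and look at which groups stand on the reacting atoms: `C=[C:1](C)[C:5](=O)O.C[NH:6]C>>C[N:6](C)[C:5](=O)O.C=[CH:1]C`. The bonds that change in this step: a carbon-hydrogen bond forms, a carbon-nitrogen bond forms, a carbon-carbon bond breaks and a hydrogen-nitrogen bond breaks; the members of its class, steps that start from two molecules, drawn from a public data set and recomputed here, share this pattern. The class takes in which changing bonds share an atom and leaves out all else in a structure; in size the members go up to 10 non-hydrogen atoms.

Take the left side of the arrow, where you have two molecules. One is methacrylic acid. Its C1 bears a methyl group, a carboxyl group and a double bond to a methylene end. What does C5 carry? C5 is the carboxyl carbon, with a carbonyl oxygen and a hydroxyl group, and it is joined to C1. The other molecule is dimethylamine, in which N6 bears two methyl groups and H6.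

Which labelled bonds change, then? C5-C1 breaks and N6-H6 breaks, while N6-C5 forms and H6-C1 forms, all in the same step. And what do the reacting atoms look like at the saddle point? There C1, C5, N6 and H6 form a ring of four atoms, in that order around the ring.

What is new on the right side of the arrow? N6-C5 is the new bond of dimethylcarbamic acid, where C5 now bears N6 beside its carbonyl oxygen and hydroxyl group. H6-C1 is the new bond of propene, where C1 now bears the former H6 in the place of the carboxyl group.

One level throughout, B3LYP-D3(BJ)/def2-SVP, geometries and harmonic frequencies included; 298.15 K, ideal gases at 1 atm each; in this class two molecules meet at the saddle point; each barrier is taken from the separated molecules. The Gibbs free energy of activation is the electronic barrier plus the changes in zero-point energy and thermal enthalpy, plus the entropy term, which is minus the temperature times the change in entropy. In electronic energy the barrier is 61.1 kcal/mol, in free energy 70.7 kcal/mol: this step's correction comes to +9.6 kcal/mol. +12.3 kcal/mol is the entropy term by itself: where two molecules moved and turned freely, one unit does so at the saddle point, and the rest has become vibration. Among 88 steps of this class the correction runs from +8.3 kcal/mol to +11.2 kcal/mol in four cases of five, with +9.7 kcal/mol as its median; the step told here lies inside that range. The rule to carry over: electronic barrier plus 9.7 kcal/mol gives the barrier in free energy, within 1.5 kcal/mol for at least four in five counted steps. Here: 61.1 kcal/mol plus 9.7 kcal/mol makes 70.8 kcal/mol, against 70.7 kcal/mol computed: 0.1 kcal/mol apart, inside the margin.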